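Which bonds change in the step `[CH:5]#[N+:6][NH-:9].[CH2:4]=[O:2]>>[CH:5]1=[N:6][NH:9][CH2:4][O:2]1`, and what margin belongs to its barrier when a further reaction of the class is estimated?

Hydrogen is the one substituent at the reacting atoms: C5 carries one hydrogen, N9 carries one hydrogen, C4 carries two, and N6 and O2 carry none. The step drawn here, read from left to right, is a 1,3-dipolar cycloaddition of a nitrile imine to a carbonyl group.

The nitrile imine is an open three-atom chain. C5 is joined to N6 by a triple bond and N6 is joined to N9 by a single bond, and the drawing puts a formal positive charge on N6 and a formal negative charge on N9. The partner is formaldehyde, an open molecule with no formal charge, whose C4 and O2 are joined by a double bond.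

Two bonds form. C5-O2 forms between the carbon end of the chain and the carbonyl oxygen, and N9-C4 forms between the nitrogen end of the chain and the carbonyl carbon. C5-N6 drops to a double bond, and O2-C4 drops to a single bond. The line between N6 and N9 is drawn single on both sides of the arrow. The reacting atoms are C5, N6, N9, C4 and O2, and at the saddle point they form a ring of five atoms. No atom leaves either molecule, and each hydrogen stays on its atom.

What is new in the product is a five-membered ring closed by those two new bonds, with no formal charge anywhere: C5 now bears O2 beside its hydrogen, N9 now bears C4 beside its hydrogen, C4 bears its two hydrogens between N9 and O2, and O2 now links two carbons.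

B3LYP-D3(BJ)/def2-SVP for energies, geometries and harmonic frequencies alike, ideal gases at 298.15 K and 1 atm each; in this class two molecules meet at the saddle point, and barriers count from the separated molecules. From electronic to Gibbs free energy a barrier adds three changes: zero-point energy, thermal enthalpy, and entropy times minus the temperature. This reaction's barrier: 3.2 kcal/mol in electronic energy, 15.8 kcal/mol in free energy; the correction is +12.6 kcal/mol. Two molecules become one unit at the saddle point, so free motion turns into vibration: the entropy term alone comes to +11.4 kcal/mol. Over 39 counted reactions of the class: a median of +13.7 kcal/mol, +12.8 kcal/mol to +14.8 kcal/mol for four in five; here it lies under that range. For a further reaction of the class: its electronic barrier plus 13.7 kcal/mol, margin 1.1 kcal/mol: enough in at least four of five counted reactions. 3.2 kcal/mol plus 13.7 kcal/mol makes 16.9 kcal/mol; computed: 15.8 kcal/mol; the gap, 1.1 kcal/mol, lies inside the margin; the margin is the longer of that range's two sides from the median, so a reaction beyond the end nearer the median can still lie inside it.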